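`O=[C:4]1[O:7][C@H:11]2[CH:9]=[CH:2][C@:10]1(Cl)[C:1](c1cccs1)=[CH:6]2`

Of bonds to be broken the labels name C10-C4 and C11-O7, and of bonds to be made none, in the reaction as drawn: `O=[C:4]1[O:7][C@H:11]2[CH:9]=[CH:2][C@:10]1(Cl)[C:1](c1cccs1)=[CH:6]2>>O=[C:4]=[O:7].Cl[c:10]1[cH:2][cH:9][cH:11][cH:6][c:1]1-c1cccs1`. As drawn, from left to right, this step is a retro-Diels-Alder loss of carbon dioxide from the bicyclic adduct of a 2-pyrone and an alkyne.

What is the reactant? Its bridgeheads are C10 and C11, and three bridges join them: C4 with O7, C2 with C9, and C1 with C6. The bridge through C4 and O7 is a lactone: C4 carries a doubly bonded oxygen, and O7 is the ring oxygen. The other two bridges are the double bonds C2-C9 and C1-C6.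

What sits at the reacting atoms? C10 carries a chlorine atom and C11 a hydrogen atom. C1, bonded to C10, bears a thiophene ring, attached through the ring carbon next to sulfur. C2, C9 and C6 carry one hydrogen atom each.

What stands on the product side? One molecule is carbon dioxide, with C4 doubly bonded to O7 and to the former carbonyl oxygen. The other is a benzene ring built from the two bridgeheads and the two alkene bridges, with chlorine on C10 and the thiophene ring on the adjacent carbon C1.

Which connections are new? No pair of atoms apart in the reactant is bonded in the products. O7-C4 rises to a double bond. C10-C2, C10-C1, C9-C11 and C11-C6 gain double-bond character, and C2-C9 and C1-C6 become bonds of the benzene ring.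

A reaction energy is the difference between the separate, relaxed molecules of the two sides; the geometries come from B3LYP-D3(BJ)/def2-SVP and stay the same at both levels; the comparison is of electronic energies in the gas phase. From B3LYP-D3(BJ)/def2-SVP to B3LYP-D3(BJ)/def2-TZVP this step's reaction energy goes from -51.2 kcal/mol to -56.8 kcal/mol, a shift of -5.6 kcal/mol. For this class (367 counted steps), the shift has a median of -5.2 kcal/mol, eight of ten from -6.1 kcal/mol to -4.8 kcal/mol; this step is among those counted and lies inside that span. Given a further step of the class, take 5.2 kcal/mol off its reaction energy at B3LYP-D3(BJ)/def2-SVP to estimate the one at B3LYP-D3(BJ)/def2-TZVP, usually to within 0.9 kcal/mol, as far as that span reaches from the median; that margin is on the change of level alone. This step by the rule: -51.2 kcal/mol less 5.2 kcal/mol comes to -56.4 kcal/mol, where B3LYP-D3(BJ)/def2-TZVP gives -56.8 kcal/mol; the difference, 0.4 kcal/mol, is inside the margin.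

How often such an estimate holds was counted on some computed cases of the class; for further cases it may hold less often.

This step's reaction energy is better taken from ωB97M-V/def2-TZVP, which on the same geometries gives -47.5 kcal/mol.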